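`c1ccc(O[C@H:8]([CH2:3][CH:7]=[CH2:6])[CH:4]=[CH2:2])cc1>>c1ccc(O/[CH:8]=[CH:4]/[CH2:2][CH2:6][CH:7]=[CH2:3])cc1`

`C1COC([C@@H:8]([CH2:3][CH:7]=[CH2:6])[CH:4]=[CH2:2])O1>>C1COC(/[CH:8]=[CH:4]/[CH2:2][CH2:6][CH:7]=[CH2:3])O1`

Taken from left to right as drawn, the one reaction is a Cope rearrangement and so is the other.

The phenoxy member and the 1,3-dioxolan-2-yl member share one chain of six labelled carbons. On the left-hand side of each, C2 is doubly bonded to C4, C4 is joined to C8, C8 to C3, C3 to C7, and C7 is doubly bonded to C6, so a carbon-carbon double bond stands at each end of the chain. The right-hand side is again an open chain, now running C3, C7, C6, C2, C4, C8. In both reactions C6-C2 forms and C3-C8 breaks. C8-C4 rises to a double bond, and so does C7-C3, while C4-C2 drops to a single bond, and so does C6-C7. The one group changed is the substituent on C8. In the phenoxy member, an oxygen bound to C8 carries a benzene ring; in the 1,3-dioxolan-2-yl member, C8 is bound to the carbon that lies between the two oxygens of a five-membered ring. On each side the group sits directly on an atom whose bonds change: on the left-hand side C8 carries the group, one hydrogen, C3 and C4, and on the right-hand side the group, one hydrogen and the doubly bonded C4.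

Either member's reaction energy is a difference between the reactant and the product, each at its lowest located minimum: right-hand side less left-hand side; at neither level is a structure relaxed again: reactants and products stand as optimised at B3LYP-D3(BJ)/def2-SVP; neither the kind of energy nor the medium changes: each number is an electronic reaction energy in the gas phase; which member has the lower, that is the more negative, reaction energy is said only for differences above 1.0 kcal/mol.

The reaction energies at M06-2X/def2-TZVP are -1.5 kcal/mol (the phenoxy member) and -0.3 kcal/mol (the 1,3-dioxolan-2-yl member); the phenoxy member's reaction energy is the lower of the two, by 1.2 kcal/mol.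

Taken at ωB97M-V/def2-TZVP, the reaction energy is -1.2 kcal/mol in the phenoxy member's case and 0.0 kcal/mol in the 1,3-dioxolan-2-yl member's; the phenoxy member's reaction energy is the lower of the two, by 1.2 kcal/mol.

Run the 1,3-dioxolan-2-yl member's reaction forwards and the phenoxy member's backwards, on paper: the energy of that exchange is the 1,3-dioxolan-2-yl member's reaction energy less the phenoxy member's.

Between M06-2X/def2-TZVP and ωB97M-V/def2-TZVP the shifts in reaction energy are +0.3 kcal/mol for the phenoxy member, +0.3 kcal/mol for the 1,3-dioxolan-2-yl member: the difference stays at +1.2 kcal/mol, the same to the tenth.

From 191 reactions of this class 247 pairs were formed and counted: by size, reaction energies shift by 0.4 kcal/mol in the median and differences change by 0.4 kcal/mol; eight in ten differences change by no more than 0.7 kcal/mol; of 178 pairs with a lower member at M06-2X/def2-TZVP, that member is still the lower at ωB97M-V/def2-TZVP in 159, the other one in none, and the call is too close in 19; this pair was itself counted.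

Looking ahead to the next pair of this class, estimate the difference at ωB97M-V/def2-TZVP by the one at M06-2X/def2-TZVP; eight times out of ten the two lie within 0.7 kcal/mol; of the 178 ranked pairs the ranking survives in 159; here the difference is no steadier than a single reaction energy, whose median shift is 0.4 kcal/mol against 0.4 kcal/mol; the accuracy of either level is not what these counts test.

In this pair the difference is the same to the tenth at both settings, within the rule's 0.7 kcal/mol; the phenoxy member stays the lower member, at M06-2X/def2-TZVP and at ωB97M-V/def2-TZVP.

How often such an estimate holds was counted on some computed cases of the class; for further cases it may hold less often.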